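`FC(F)(F)[C:5]([CH:4]=[C:7]=[O:2])=[O:1].[CH2:6]=[O:8]>>FC(F)(F)[C:5]1=[CH:4][C:7](=[O:2])[O:8][CH2:6][O:1]1`

`FC(F)(F)[C:5]([CH:4]=[C:7]=[O:2])=[O:1].CC(C)[CH:6]=[O:8]>>CC(C)[C@@H:6]1[O:1][C:5](C(F)(F)F)=[CH:4][C:7](=[O:2])[O:8]1`

Taken from left to right as drawn, the one reaction is a [4+2] cycloaddition of an alpha-oxoketene with a carbonyl compound to a 1,3-dioxin-4-one and so is the other.

One group separates the two drawings: a hydrogen in the hydrogen member, an isopropyl group in the isopropyl member. The left-hand side of each holds two molecules. One is the alpha-oxoketene, in which C5 carries the ketone oxygen O1 and is joined to the ketene unit of C4, C7 and O2. The other is an aldehyde, with C6 double-bonded to O8. The right-hand side of each holds one molecule, a six-membered ring with two oxygens and a carbon-carbon double bond in it. Reading the labels, the right-hand side has two bonds that the left-hand side lacks: O1-C6 and C7-O8. No link between two atoms is gone outright; the losses are in double bonds. O1-C5 drops to a single bond, C4-C7 drops to a single bond, and C6-O8 drops to a single bond, while C5-C4 rises to a double bond. The changed group sits directly on C6, an atom whose bonds change. On the left-hand side C6 is the carbonyl carbon of the aldehyde; on the right-hand side it is the ring carbon joined to O1 and O8.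

Two reaction energies within 1.0 kcal/mol of each other are too close to call; otherwise the more negative one is named as the lower; neither the kind of energy nor the medium changes: each number is an electronic reaction energy in the gas phase; at neither level is a structure relaxed again: reactants and products stand as optimised at B3LYP-D3(BJ)/def2-SVP; right-hand side less left-hand side, taken between the separate, relaxed molecules of the two sides: that is either member's reaction energy.

At B3LYP-D3(BJ)/def2-SVP, -35.2 kcal/mol is computed as the reaction energy of the hydrogen member, -33.8 kcal/mol as that of the isopropyl member; the difference comes to 1.4 kcal/mol, and the lower value belongs to the hydrogen member.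

At B3LYP-D3(BJ)/def2-TZVP the hydrogen member shows a reaction energy of -28.8 kcal/mol, the isopropyl member one of -26.4 kcal/mol; the hydrogen member's reaction energy is the lower of the two, by 2.4 kcal/mol.

Subtracting the hydrogen member's reaction energy from the isopropyl member's gives the energy of a formal exchange: the isopropyl member's reaction forwards, the hydrogen member's backwards.

Between B3LYP-D3(BJ)/def2-SVP and B3LYP-D3(BJ)/def2-TZVP the shifts in reaction energy are +6.4 kcal/mol for the hydrogen member, +7.4 kcal/mol for the isopropyl member; the difference was +1.4 kcal/mol and becomes +2.4 kcal/mol: a change of 1.0 kcal/mol.

For 824 pairs from 468 reactions of the class, a reaction energy shifts by 7.5 kcal/mol in the median, a difference by 0.5 kcal/mol (sizes only); eight in ten differences change by 1.0 kcal/mol at most; 551 pairs can be ranked at B3LYP-D3(BJ)/def2-SVP, and at B3LYP-D3(BJ)/def2-TZVP the ranking is unchanged in 502, reversed in none and lost, as too close, in 49; this pair is part of that count.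

In the case of one more pair from this class, take the difference as it stands at B3LYP-D3(BJ)/def2-SVP and use that value at B3LYP-D3(BJ)/def2-TZVP: eight pairs out of ten stay within 1.0 kcal/mol; the lower member stays the lower in 502 of 551 pairs that can be ranked; for a single reaction energy the median shift is 7.5 kcal/mol, two times the difference's 0.5 kcal/mol or more; the counts compare one setting with the other and give no verdict on either level.

This pair's own difference changes by 1.0 kcal/mol between the two settings, within the rule's 1.0 kcal/mol; the hydrogen member stays the lower member, at B3LYP-D3(BJ)/def2-SVP and at B3LYP-D3(BJ)/def2-TZVP.

How often such an estimate holds was counted on some computed cases of the class; for further cases it may hold less often.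

The reaction energies are better taken from ωB97M-V/def2-TZVP, which on the same geometries gives -34.1 kcal/mol for the hydrogen member and -32.7 kcal/mol for the isopropyl member.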